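`C[C:7](=O)[C:4](N)(N)C[C:8](N)=[O:3]`

Two bonds have to be made, C4-C8 and C7-O3, and one bond, C4-C7, has to be broken. In the starting material `C[C:7](=O)[C:4](N)(N)C[C:8](N)=[O:3]` the acetyl carbon C7 hangs on C4, the carbon that bears two amino groups, and a methylene group links C4 to the amide carbon C8 with its oxygen O3. In the product `C[C:7](=O)[O:3][C@:8]1(N)C[C:4]1(N)N` the acetyl group has moved over to O3 and is now part of an ester. C4, the methylene carbon and C8 are now joined in a ring of three carbons. C8-O3 drops to a single bond. At the saddle point the reacting atoms C4, C7, O3 and C8 form a ring of four atoms.

For somebody who wants to plan with such a step, the open questions are plain ones. How high is the barrier for this acetyl shift with ring closure? What does the product cost against the starting material? And how does each answer depend on the level that is asked?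

A word on bookkeeping comes before any energy: energies are given in electronic energy at B3LYP-D3(BJ)/def2-SVP in the gas phase, unless something else is named, and a barrier is counted from the minimum at the reactant end of the path. For the climb to the saddle point the calculation gives a barrier in electronic energy above the minimum at the reactant end of the path at B3LYP-D3(BJ)/def2-SVP in the gas phase that comes to 70.8 kcal/mol. The cyclopropane ester comes with a 27.0 kcal/mol reaction energy in electronic energy between the minima at the two ends of the path at B3LYP-D3(BJ)/def2-SVP in the gas phase.

Now the other levels, taken one by one as single points. The next one delivers a barrier in electronic energy above the minimum at the reactant end of the path at M06-2X/def2-TZVP//B3LYP-D3(BJ)/def2-SVP in the gas phase that comes to 72.1 kcal/mol. Against the geometry's own level, going from B3LYP-D3(BJ)/def2-SVP to M06-2X/def2-TZVP//B3LYP-D3(BJ)/def2-SVP, in electronic energy in the gas phase, raises the barrier, counted from the minimum at the reactant end of the path, by 1.3 kcal/mol. For the product it finds a 22.0 kcal/mol reaction energy in electronic energy between the minima at the two ends of the path at M06-2X/def2-TZVP//B3LYP-D3(BJ)/def2-SVP in the gas phase.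

The remaining level yields a barrier in electronic energy above the minimum at the reactant end of the path at ωB97M-V/def2-TZVP//B3LYP-D3(BJ)/def2-SVP in the gas phase that comes to 74.6 kcal/mol, along with a 24.6 kcal/mol reaction energy in electronic energy between the minima at the two ends of the path at ωB97M-V/def2-TZVP//B3LYP-D3(BJ)/def2-SVP in the gas phase. As for the shift, going from B3LYP-D3(BJ)/def2-SVP to ωB97M-V/def2-TZVP//B3LYP-D3(BJ)/def2-SVP, in electronic energy in the gas phase, raises the barrier, counted from the minimum at the reactant end of the path, by 3.8 kcal/mol.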